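Question: given `[H]/N=[CH:3]/[O:5][CH2:1][C:2]#[N:8]>>[NH:8]=[C:2]=[CH2:1].N=[C:3]=[O:5]`, how does the step run, where on its path does the transition state lie, and how high is the barrier?

Answer. In the reactant, C3 carries three groups as drawn: H3, a doubly bonded nitrogen and O5. O5 links C3 to the methylene carbon C1, and C1 bears the cyano group, whose carbon is C2 and whose nitrogen is N8. H3 thus stands at one end of a chain of atoms and N8 at the other. The products fix what has to change. N8-H3 forms, C3-H3 breaks and O5-C1 breaks. C3-O5 rises to a double bond and C1-C2 rises to a double bond, while the triple bond C2-N8 drops to a double bond. The nitrogen on C3 stays double-bonded to it, so one fragment is the cumulated chain `N=[C:3]=[O:5]` and the other is `[CH2:1]=[C:2]=[NH:8]`. At the transition state the reacting atoms form a ring of six atoms: H3, C3, O5, C1, C2 and N8.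

The forecaster reasoned that a strong carbon-hydrogen bond and a carbon-oxygen single bond had to loosen in the same motion. It reasoned that the gain of cumulated double bonds would offset this only weakly at the outset. The cyano nitrogen should be a reluctant acceptor of hydrogen, and that should push the barrier up. The very stable fragment built on C3 should pull the other way, and the nitrogen lone pair pushing toward C3 should help the oxygen to depart. The forecaster inferred a figure for the barrier from this balance.

The forecaster argued that O5-C1 would be the weak link, polarised by the oxygen and by the cyano group. That bond should stretch ahead of the shift of the hydrogen onto N8, and the strong C3-H3 bond should lag. The transition state should be central, midway between reactant and product, with the cleavage advanced and the hydrogen transfer incomplete. The motion should remain a single continuous stage through the one transition state.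

Now to the calculation. The level is B3LYP-D3(BJ)/def2-SVP in the gas phase and the energies are given in electronic energy, unless something else is named; a barrier is counted from the minimum at the reactant end of the path. By bond order is meant the Wiberg bond order in the IAO basis.

Three links of the molecule are the ones to read along the path: N8-H3, C3-H3 and O5-C1. What do they look like near the start of the stretch? 5% into the stretch of the path in which the bonds change, the electronic energy at B3LYP-D3(BJ)/def2-SVP in the gas phase stands at 24.0 kcal/mol above the minimum at the reactant end of the path; N8-H3 is 1.74 Å long (bond order 0.06), C3-H3 is 1.09 Å long (0.87), O5-C1 is 1.53 Å long (0.91).

Where does the transition state lie? The transition state comes at 67% of the stretch of the path in which the bonds change. The placing of the saddle point: the blind forecast that the transition state would be central holds: judged by how far the bond changes have come, the transition state is central.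

What do the same three links look like at the top? 67% into the stretch of the path in which the bonds change, the electronic energy at B3LYP-D3(BJ)/def2-SVP in the gas phase stands at 55.9 kcal/mol above the minimum at the reactant end of the path; N8-H3 is 1.36 Å long (bond order 0.38), C3-H3 is 1.29 Å long (0.51), O5-C1 is 2.02 Å long (0.39).

How high is the climb? The calculation finds a barrier in electronic energy above the minimum at the reactant end of the path at B3LYP-D3(BJ)/def2-SVP in the gas phase that comes to 55.9 kcal/mol. Beside it stands a barrier in electronic energy above the minimum at the reactant end of the path at ωB97M-V/def2-TZVP//B3LYP-D3(BJ)/def2-SVP in the gas phase that comes to 67.1 kcal/mol. As to the height, the blind forecast of 44.0 kcal/mol for the barrier in electronic energy above the minimum at the reactant end of the path at B3LYP-D3(BJ)/def2-SVP in the gas phase came out 11.9 kcal/mol too low.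

Do the bonds change together or one after the other? O5-C1 reaches half of its change at 62% of the stretch of the path in which the bonds change; N8-H3 reaches half of its change at 68% of that stretch; C3-H3 reaches half of its change at 69% of that stretch. The blind forecast that O5-C1 would change before N8-H3 along the path has the numbers leaning in its favour: they put O5-C1 ahead, though not by enough on every measure for a firm call. Regarding form, the forecast that the path would run in one stage holds: the path has a single stage.

The remaining place to look is beyond the transition state, in the same three links. 76% into the stretch of the path in which the bonds change, the electronic energy at B3LYP-D3(BJ)/def2-SVP in the gas phase stands at 52.3 kcal/mol above the minimum at the reactant end of the path; N8-H3 is 1.16 Å long (bond order 0.64), C3-H3 is 1.51 Å long (0.25), O5-C1 is 2.05 Å long (0.23). The point at 76% of that stretch is not the path's end: its energy stands 54.9 kcal/mol above the minimum at the product end of the path. The step as a whole has a -2.6 kcal/mol reaction energy in electronic energy between the minima at the two ends of the path at B3LYP-D3(BJ)/def2-SVP in the gas phase.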